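A: On seeing `[H]/N=[C:3]1/C[CH:6]=[C:8](N)[NH:5]1` next to `[H]/N=C(\N)[C@H]1C/C1=N/[H]`, the forecaster thought of a ring contraction. A five-membered ring is drawn on the left and a three-membered ring on the right.

B: Name the bonds, so that we speak of the same atoms.

A: C3 is the ring carbon that bears the exocyclic imine. N5 is the ring nitrogen beside it. C8 bears the amino group, and C6 is its partner in the ring double bond. N5-C3 breaks and C3-C6 forms. In the drawings C8-C6 drops to a single bond and N5-C8 rises to a double bond. C3 moves from one end of the N5, C8, C6 unit to the other end.

B: How did the forecaster get from there to a barrier?

A: The forecaster reasoned that a carbon shift of this kind done in one go should be costly in itself. It reasoned that the small ring being built would add to that cost. The amino group on C8 was thought to help by pushing electron density toward C6 as the new bond is made. The forecaster judged that this help would leave the barrier high all the same.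

B: And the look of the saddle point?

A: The forecaster assumed that giving up the delocalised five-membered ring for the three-membered one should cost energy. From that it inferred that the transition state should resemble the product. The forecaster pictured the new bond as already fairly short, and it pictured the old bond as well stretched, somewhat longer than the new one.

B: Then let us go to the geometry. What is the shape of the reacting part?

A: The reacting atoms C3, N5, C8 and C6 form a ring of four atoms at the transition state. For the new bond the optimised structure has C3-C6 at 1.99 Å at the transition state, on its way to C3-C6 at 1.49 Å at the product end of the path. On that distance, the blind forecast of 2.00 Å for C3-C6 at the transition state is 0.01 Å longer than the calculated value and counts as a hit.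

B: The old bond next.

A: It starts as N5-C3 at 1.40 Å at the reactant end of the path, and the saddle point shows N5-C3 at 2.17 Å at the transition state. The forecast of 2.15 Å for N5-C3 is 0.02 Å shorter than the calculated value and counts as a hit.

B: Is it a proper saddle point, and which motion does it carry?

A: The frequency analysis yields a single imaginary frequency of 539i cm-1. In that mode C3-C6 makes up 52% of the stretching of the two forming and breaking bonds in the imaginary mode, and N5-C3 makes up 48% of the stretching of the two forming and breaking bonds in the imaginary mode.

B: Lengths say where the atoms are. How much bonding is there?

A: A convention before that: bond orders are Wiberg bond orders in the IAO basis and charges are IAO charges, at B3LYP-D3(BJ)/def2-SVP. The calculation finds C3-C6 with a bond order of 0.41 at the transition state and N5-C3 with a bond order of 0.27. The two bonds that only change their order appear as N5-C8 with a bond order of 1.51 and C8-C6 with a bond order of 1.21.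

B: Turned into progress along each bond's own change?

A: C3-C6 has made 43% of its change in bond order, while N5-C3 has made 77% of its change in bond order. Accordingly, at the transition state, C3-C6 is less advanced than N5-C3, with a synchronicity of 0.72 at the transition state.

B: Does N5 take up charge as it lets go of C3?

A: The nitrogen carries -0.34 e on N5 at the reactant end of the path and then -0.57 e on N5 at the transition state. For the migrating carbon the values are 0.27 e on C3 at the reactant end of the path and 0.32 e on C3 at the transition state.

B: And is there any stop on the way?

A: The path has a single stage, and along the path N5-C3 changes before C3-C6.

B: Where on the path does the saddle point sit, then?

A: On average the two forming and breaking bonds stand at 60% of their change in bond order at the transition state. Regarding its position, the blind forecast that the transition state would be late does not hold: this is a central transition state.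

B: Now the energies. On what footing?

A: For all of them, the level is ωB97M-V/def2-TZVP//B3LYP-D3(BJ)/def2-SVP in the gas phase and the energies are given in electronic energy, unless something else is named; a barrier is counted from the minimum at the reactant end of the path. Between the two ends the computation arrives at a reaction energy in electronic energy between the minima at the two ends of the path at ωB97M-V/def2-TZVP//B3LYP-D3(BJ)/def2-SVP in the gas phase that comes to 32.4 kcal/mol.

B: And the climb to the four-membered ring of reacting atoms?

A: It comes out as a barrier of 68.8 kcal/mol in electronic energy above the minimum at the reactant end of the path at ωB97M-V/def2-TZVP//B3LYP-D3(BJ)/def2-SVP in the gas phase. Set against this number, the blind forecast of 52.0 kcal/mol for the barrier in electronic energy above the minimum at the reactant end of the path at ωB97M-V/def2-TZVP//B3LYP-D3(BJ)/def2-SVP in the gas phase lies 16.8 kcal/mol under the calculated value.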